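The forecaster had the structures, the bonds that change, the level and the medium. It had no number from the calculation. I begin with the same drawing, so I write the step down: `c1cc(C(F)(F)F)nc2c1c([cH:4][cH:7][c:1]2OC)-c1oc(c(n1)C(=O)NCc1ccc(cc1F)Cl)[C@@H](N)C.F[C:2](F)F>>c12c(=C(c3nc(C(=O)NCc4ccc(Cl)cc4F)c([C@H](C)N)o3)[CH:4][C@@H:7]([C:2](F)(F)F)[C:1]=1OC)ccc(C(F)(F)F)n2`.

In kind, the step is an addition of a small carbon radical to a carbon of a six-membered aromatic ring.

I read the drawing. The attacked ring carries the methoxy group on C1 and the oxazole ring on the carbon beyond C4. C7 lies between C1 and C4 and bears a hydrogen. A pyridine ring is fused to the attacked ring and carries a trifluoromethyl group of its own. C2 is the radical carbon, with its three fluorines. One bond forms: C7-C2. In the product C7 keeps its hydrogen, and C1-C7 and C7-C4 each drop to a single bond. C4 is drawn as the radical carbon there.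

Now the forecast. The forecaster judged the radical carbon to be strongly electrophilic. It reasoned that the methoxy oxygen would raise the electron density at C7. It expected the strong new bond to outweigh the cost to the ring. The forecaster assumed that additions of this radical to simple arenes would have small intrinsic barriers. It expected this large, polarizable substrate to gain dispersion and charge-transfer stabilization at the transition state. That should lower the energy counted from the separate molecules. The forecaster pictured an early transition state. Such a transition state should have a long forming bond.

Time for energies, and I fix the terms: counting starts at the separated molecules, with gas-phase electronic energy. Energies and coordinates rest on the neural network potential OrbMol v2.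

How high is the climb? The computation gives a 2.3 kcal/mol barrier. The blind forecast of 2.0 kcal/mol for the barrier lies 0.3 kcal/mol under the calculated value. The barrier belongs to one initial conformer.

Now the energy of the whole step. I write down a reaction energy of -24.2 kcal/mol between the isolated, relaxed molecules of the two sides.

Next, the ring bonds at the attacked carbon. The ring bond toward the methoxy carbon has C1-C7 measuring 1.37 Å in the path's first minimum, C1-C7 measuring 1.39 Å at the transition state and C1-C7 measuring 1.50 Å at the product end of the path. I commit that to memory and take the other ring bond. Here I note C7-C4 at 1.41 Å at the reactant end, C7-C4 measuring 1.43 Å at the saddle point and C7-C4 measuring 1.50 Å at the product end.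

Last comes the new bond. The product has C7-C2 measuring 1.54 Å at the product end. The optimised structure of the saddle point has a C7-C2 length of 2.22 Å in the transition state. The forecast of 2.35 Å for C7-C2 is 0.13 Å longer than the calculated value. The potential imitates ωB97M-V with def2-TZVPD. A correction fitted to DFT on steps of this kind raised the energy of the separated reactants by four tenths of a kcal/mol.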